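We begin with the bonds to be made and broken in `Cc1nc2ccc(Oc3cc(c([c:3]c3)OC[CH:2]=[CH2:1])C(C)(C)C)cc2n1C>>CC(c1cc(Oc2ccc3c(n(C)c(C)n3)c2)c[c:3]2[CH2:1][CH:2]COc21)(C)C`. C1-C3 forms, and as drawn no bond breaks. C1-C2 falls to a single bond. The step is a closure of a six-membered ring by an aryl radical onto an allyl group.

Let us read the surroundings of each reacting atom. C3 is the ring carbon with the open valence, and one neighbour of C3 bears the ether oxygen of the allyl group. The next ring carbon around from that oxygen carries the tert-butyl group. The other neighbour of C3 is a ring carbon with a hydrogen, and beyond it stands the oxygen that links this ring to the second ring system. On the chain, C1 is the terminal methylene and C2 is the inner carbon, joined to the methylene on oxygen. In the product, C1 is a methylene bonded to C3, and C2 carries the radical centre with its one hydrogen.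

So we have questions for the board. How close are C1 and C3 in the transition structure? How long is C1-C2 there? How large is the barrier, and where does the step finish?

The calculation finds C1-C3 at 2.31 Å at the saddle, with C1-C2 of length 1.34 Å in the transition state. For the double bond of the reactant we read C1-C2 measuring 1.32 Å at the start of the path. The product carries C1-C3 measuring 1.51 Å at the end of the path, with C1-C2 at 1.49 Å at the product end of the path.

Now the energies. For these, gas-phase electronic energy is meant, counted from the starting minimum. The source of energies and geometries is a neural network potential, OrbMol v2. How high is the climb? The closure of C1-C3 comes with a barrier that comes to 7.7 kcal/mol. For the whole step, the computation shows a -38.0 kcal/mol reaction energy between the path's two minima. The path was followed from one initial conformer. The potential was built to copy ωB97M-V in def2-TZVPD.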